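One partner, `C/[N:8]=[CH:7]\C`, has a methyl group at each end of its double bond: on C7, which also bears a hydrogen, and on N8. The other partner, `[H]/N=[C:2](/C)[NH2:6]`, has three groups on C2: a methyl group, a doubly bonded nitrogen that bears a hydrogen, and the amino nitrogen N6. The step as drawn is `C/[N:8]=[CH:7]\C.[H]/N=[C:2](/C)[NH2:6]>>[H]/N=[C:2](/C)[N:8](C)[CH:7](C)[NH2:6]`. C7-N6 forms, N8-C2 forms, C2-N6 breaks and C7-N8 drops to a single bond. The atoms C2, N6, C7 and N8 make up a ring of four atoms at the transition state.

What should such a step cost, and how should it run? The forecaster reasoned that the ring would have to be built by direct lone pair attacks with no proton shuttle to help, and it judged that the barrier would be high. The forecaster argued that N6 would reach across to C7 while still attached to C2. The old bond to C2 would let go only once the new bond was substantially made. Bond breaking would be the final event, so the forecaster judged that the transition state would be late. The forecaster also reasoned that a phase of bond forming and a phase of bond breaking would be separated by a flat region, which would give a path in two stages.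

The path can now be followed from the reactant end. What follows is electronic energy at B3LYP-D3(BJ)/def2-SVP in the gas phase wherever nothing else is named, with each barrier counted from the complex of the two partners. Bond orders are Wiberg bond orders in the IAO basis and charges are IAO charges. Watch the bonds at C2 and C7: 26% into the stretch of the path in which the bonds change, the electronic energy at B3LYP-D3(BJ)/def2-SVP in the gas phase stands at 46.0 kcal/mol above the complex of the two partners; C7-N6 is 1.90 Å long (bond order 0.32), N8-C2 is 2.22 Å long (0.13), C2-N6 is 1.50 Å long (0.93).

How high is the pass? The calculation gives a barrier of 55.6 kcal/mol in electronic energy above the complex of the two partners at B3LYP-D3(BJ)/def2-SVP in the gas phase. Beside it stands a barrier of 55.3 kcal/mol in electronic energy above the complex of the two partners at ωB97M-V/def2-TZVP//B3LYP-D3(BJ)/def2-SVP in the gas phase. On the height of that barrier, the blind forecast of 36.0 kcal/mol for the barrier in electronic energy above the complex of the two partners at B3LYP-D3(BJ)/def2-SVP in the gas phase lies 19.6 kcal/mol under the calculated value.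

Where does the transition state lie? The transition state comes at 44% of the stretch of the path in which the bonds change. The blind forecast that the transition state would be late does not hold: judged by how far the bond changes have come, the transition state is central.

Do C7-N6 and C2-N6 change together or one after the other? C7-N6 is half changed at 34% of the stretch of the path in which the bonds change, while C2-N6 is half changed at 56% of that stretch. As for the sequence, the blind forecast that C7-N6 would change before C2-N6 along the path holds: along the path C2-N6 lags behind C7-N6. The bond that N8 makes to C2 comes into view as well: along the path N8-C2 and C2-N6 change together.

Does the profile break into parts? The blind forecast that the path would run in two stages does not hold: the path runs in one stage.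

Now turn to N8-C2 and C2-N6: 75% into the stretch of the path in which the bonds change, the electronic energy at B3LYP-D3(BJ)/def2-SVP in the gas phase stands at 33.1 kcal/mol above the complex of the two partners; C7-N6 is 1.47 Å long (bond order 0.97), N8-C2 is 1.63 Å long (0.83), C2-N6 is 1.95 Å long (0.26). The point at 75% of that stretch is not the path's end: its energy stands 41.5 kcal/mol above the minimum at the product end of the path. The step comes out with a -8.4 kcal/mol reaction energy in electronic energy between the minima at the two ends of the path at B3LYP-D3(BJ)/def2-SVP in the gas phase.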